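The groups on the reacting atoms can be read from the reaction as drawn, `O=C1CC[N+:5](=[CH2:7])[N-:4]1.CC[C:8]#[C:6]C>>CC[C:8]1=[C:6](C)[N:4]2C(=O)CC[N:5]2[CH2:7]1`. N4 is bonded to the carbonyl carbon and to N5, and it bears the formal negative charge. N5 bears the formal positive charge and is double-bonded to the methylene carbon C7. The partner with the carbonyl group is a five-membered ring. The alkyne has an ethyl group on C8 and a methyl group on C6. The step drawn here, read from left to right, is a 1,3-dipolar cycloaddition of an azomethine imine to an alkyne. C7-C8 and N4-C6 form in the same step. C7-N5 drops to a single bond, and C8-C6 ends as a double bond. The product holds two five-membered rings that share a nitrogen-nitrogen bond.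

From these structures the forecaster reasoned that the carbonyl would draw charge from N4 and raise the barrier. The forecaster judged that the ring would keep the dipole preorganized. The alkyl groups on the alkyne were expected to bring no strong electronic activation. The forecaster thought that the ethyl group meeting C7 would hinder the approach somewhat. The reaction should release energy, since two new sigma bonds would replace one alkyne pi bond and the pi system of the dipole.

Unless something else is named, an energy here is an electronic energy at ωB97M-V/def2-TZVP on geometries from B3LYP-D3(BJ)/def2-SVP in the gas phase and a barrier is counted from the separated molecules. The calculation puts the step at a 10.9 kcal/mol barrier in electronic energy above the separated molecules at ωB97M-V/def2-TZVP//B3LYP-D3(BJ)/def2-SVP in the gas phase. The blind forecast of 17.0 kcal/mol for the barrier in electronic energy above the separated molecules at ωB97M-V/def2-TZVP//B3LYP-D3(BJ)/def2-SVP in the gas phase proved 6.1 kcal/mol too high.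

Zero-point energy is the vibrational energy that every molecule keeps even at absolute zero. With that term the step has a 12.1 kcal/mol barrier in electronic energy with zero-point energy above the separated molecules at ωB97M-V/def2-TZVP//B3LYP-D3(BJ)/def2-SVP in the gas phase. Enthalpy comes next, with an 11.5 kcal/mol barrier in enthalpy above the separated molecules at ωB97M-V/def2-TZVP//B3LYP-D3(BJ)/def2-SVP in the gas phase. Free energy is the following kind, and here the step shows a 26.1 kcal/mol barrier in free energy (harmonic, 1 atm) above the separated molecules at ωB97M-V/def2-TZVP//B3LYP-D3(BJ)/def2-SVP in the gas phase. A different treatment of the low modes gives a 25.9 kcal/mol barrier in free energy (low modes after Grimme, 1 atm) above the separated molecules at ωB97M-V/def2-TZVP//B3LYP-D3(BJ)/def2-SVP in the gas phase. Back in the harmonic treatment, a change of standard state gives a 24.2 kcal/mol barrier in free energy (harmonic, 1 M) above the separated molecules at ωB97M-V/def2-TZVP//B3LYP-D3(BJ)/def2-SVP in the gas phase. With both changes in place the step has a 24.0 kcal/mol barrier in free energy (low modes after Grimme, 1 M) above the separated molecules at ωB97M-V/def2-TZVP//B3LYP-D3(BJ)/def2-SVP in the gas phase.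

The level of theory is the other setting to vary. One set of structures, the saddle point and the minima on both sides as optimised at B3LYP-D3(BJ)/def2-SVP, gives a barrier in electronic energy above the separated molecules in the gas phase of 6.1 kcal/mol at B3LYP-D3(BJ)/def2-SVP, 13.9 kcal/mol at B3LYP/6-31G(d), 5.3 kcal/mol at B3LYP-D3(BJ)/6-31G(d), 9.9 kcal/mol at M06-2X/6-311+G(d,p) and 10.9 kcal/mol at ωB97M-V/def2-TZVP. Against the geometry's own level, going from B3LYP-D3(BJ)/def2-SVP to B3LYP/6-31G(d)//B3LYP-D3(BJ)/def2-SVP, in electronic energy in the gas phase, raises the barrier, counted from the separated molecules, by 7.8 kcal/mol. Second, going from B3LYP-D3(BJ)/def2-SVP to B3LYP-D3(BJ)/6-31G(d)//B3LYP-D3(BJ)/def2-SVP, in electronic energy in the gas phase, moves the barrier, counted from the separated molecules, by 0.8 kcal/mol: the two values count as about the same. Third, going from B3LYP-D3(BJ)/def2-SVP to M06-2X/6-311+G(d,p)//B3LYP-D3(BJ)/def2-SVP, in electronic energy in the gas phase, raises the barrier, counted from the separated molecules, by 3.8 kcal/mol.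

The step leads to the bicyclic product. The path closes with a reaction energy that comes to -48.7 kcal/mol in electronic energy between the minima at the two ends of the path at ωB97M-V/def2-TZVP//B3LYP-D3(BJ)/def2-SVP in the gas phase. The geometry's own level has a reaction energy that comes to -49.0 kcal/mol in electronic energy between the minima at the two ends of the path at B3LYP-D3(BJ)/def2-SVP in the gas phase. The separate molecules show a reaction energy that comes to -58.1 kcal/mol in electronic energy between the separate, relaxed molecules of the two sides at ωB97M-V/def2-TZVP//B3LYP-D3(BJ)/def2-SVP in the gas phase. The blind forecast of -46.0 kcal/mol for the reaction energy in electronic energy between the separate, relaxed molecules of the two sides at ωB97M-V/def2-TZVP//B3LYP-D3(BJ)/def2-SVP in the gas phase proved 12.1 kcal/mol too high.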